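`Clc1ccc(/[CH:3]=[S+:6]/[O-:2])cc1.c1cc([C:5]#[CH:9])co1`

The bonds to be made are C3-C9 and O2-C5, in the reaction `Clc1ccc(/[CH:3]=[S+:6]/[O-:2])cc1.c1cc([C:5]#[CH:9])co1>>Clc1ccc([C@@H:3]2[S:6][O:2][C:5](c3ccoc3)=[CH:9]2)cc1`, and none has to be broken outright. The step drawn here, read from left to right, is a 1,3-dipolar cycloaddition of a sulfine (a thiocarbonyl oxide) to an alkyne.

On the left stands the sulfine `[O-:2]/[S+:6]=[CH:3]/c1ccc(Cl)cc1`. Its C3 is joined to S6 by a double bond and bears a chlorophenyl ring and one hydrogen, while S6 carries O2, with a formal positive charge on sulfur and a formal negative charge on oxygen. Its partner is the alkyne `[CH:9]#[C:5]c1ccoc1`, in which C5 bears a furan ring, C9 bears the terminal hydrogen, and a triple bond joins the two. On the right, C3-S6 drops to a single bond and C9-C5 drops to a double bond. O2-S6 is drawn as a single bond on both sides. The formal charges are gone from the drawing, and the ring of the drawn product has five members: C3, S6, O2, C5 and C9. The furan ring stays on C5 and the chlorine stays on its own ring, so the drawn changes are confined to those five atoms and their bonds.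

The structures alone leave several matters open. How high is the barrier on the way from the complex of the two partners to the transition state? Where along the path does the transition state lie? And do C3-C9 and O2-C5 change together, or one after the other?

What follows is electronic energy at B3LYP-D3(BJ)/def2-SVP in the gas phase wherever nothing else is named, with each barrier counted from the complex of the two partners. Throughout, the bond orders are of Wiberg's kind, in the IAO basis.

The place to look is the pair of gaps that the new bonds have to close, C3 to C9 and O2 to C5. 25% into the stretch of the path in which the bonds change, the electronic energy at B3LYP-D3(BJ)/def2-SVP in the gas phase stands at 15.9 kcal/mol above the complex of the two partners; C3-C9 is 2.23 Å long (bond order 0.25), O2-C5 is 2.46 Å long (0.14).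

The next thing to look at is the saddle point itself. The transition state comes at 35% of the stretch of the path in which the bonds change. In the calculation, judged by how far the bond changes have come, the transition state is early. The saddle point stands at the top of a 17.2 kcal/mol barrier in electronic energy above the complex of the two partners at B3LYP-D3(BJ)/def2-SVP in the gas phase. Beside it stands a 23.6 kcal/mol barrier in electronic energy above the complex of the two partners at ωB97M-V/def2-TZVP//B3LYP-D3(BJ)/def2-SVP in the gas phase.

Now the two new bonds, set against each other. Along the path C3-C9 changes before O2-C5. Which of the two has come further at the saddle point? C3-C9 is further along than O2-C5 at the transition state. How far along the stretch does each bond reach the middle of its change? C3-C9 reaches half of its change at 40% of the stretch of the path in which the bonds change, and O2-C5 reaches half of its change at 62% of that stretch.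

The same two distances are what to look at next, further along the path. 98% into the stretch of the path in which the bonds change, the electronic energy at B3LYP-D3(BJ)/def2-SVP in the gas phase stands at 36.8 kcal/mol below the complex of the two partners; C3-C9 is 1.55 Å long (bond order 0.99), O2-C5 is 1.47 Å long (0.97). The point at 98% of that stretch is not the path's end: its energy stands 16.5 kcal/mol above the minimum at the product end of the path. For the step as drawn, the calculation gives a reaction energy of -53.3 kcal/mol in electronic energy between the minima at the two ends of the path at B3LYP-D3(BJ)/def2-SVP in the gas phase. A basis as small as def2-SVP describes oxidised sulfur poorly. This step's reaction energy is better taken from ωB97M-V/def2-TZVP, which on the same geometries gives -47.3 kcal/mol.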